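Three bonds have to be made or broken in `CC(=O)N(C)[C:7]1=[C:9](C)[CH2:6]C[CH2:1]1>>CC(=O)N(C)[C:7]1=[CH:1]C[CH:6]=[C:9]1C.[H][H]`: H6-H1 forms, while H6-C6 and C1-H1 break. As drawn, from left to right, this step is a loss of dihydrogen from a five-membered ring (a 1,4-elimination across the ring). The reactant `CC(=O)N(C)[C:7]1=[C:9](C)[CH2:6]C[CH2:1]1` is a cyclopentene whose ring double bond joins C7 and C9. C7 carries the nitrogen of a tertiary amide, and the other two substituents on that nitrogen are an acetyl group and a methyl group. C9 carries a methyl group. The two reacting carbons are methylene carbons: C6 is bonded to C9, C1 is bonded to C7, and one further methylene carbon links C6 to C1. H6 sits on C6 and H1 on C1, each beside a second hydrogen. In the product `CC(=O)N(C)[C:7]1=[CH:1]C[CH:6]=[C:9]1C`, a cyclopentadiene, C6-C9 rises to a double bond and C7-C1 rises to a double bond, while C9-C7 drops to a single bond between them. C6 and C1 now each bear one hydrogen. The geometries come from B3LYP-D3(BJ)/def2-SVP; the barriers, electronic energies in the gas phase, count from the reactant at its lowest located minimum. At M06-2X/def2-TZVP this step's barrier is 67.1 kcal/mol, at ωB97M-V/def2-TZVP 65.9 kcal/mol: a move by -1.2 kcal/mol. The moves of 266 steps computed alike in its class have the median -1.1 kcal/mol; between -1.7 kcal/mol and -0.9 kcal/mol fall eight of ten moves: this step lies inside that span. For a next step computed alike, put the ωB97M-V/def2-TZVP barrier at the M06-2X/def2-TZVP barrier plus the class's median, allowance 0.6 kcal/mol: in the class itself that held for eight of ten or more of the steps. Before anything is added, this step's two barriers stand 1.2 kcal/mol apart; once the median is added the distance is 0.1 kcal/mol (the sum: 66.0 kcal/mol): within the allowance. This step is itself among the 266 steps counted.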